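Exam question: follow the reaction below from the reactant end to the product end, and say where its transition state lies, how high it is and how its two new bonds are ordered.

The reaction as drawn is `C1CC1[N+:4](=[CH2:1])[O-:5].C[C:7]#[C:8]c1cc(F)cc(F)c1>>C[C:7]1=[C:8](c2cc(F)cc(F)c2)[O:5][N:4](C2CC2)[CH2:1]1`.

In the nitrone `C1CC1[N+:4](=[CH2:1])[O-:5]`, N4 bears the formal positive charge and carries three groups: a cyclopropyl ring, the methylene carbon C1 by a double bond, and O5, which bears the formal negative charge. C1, N4 and O5 make a chain of three atoms, so the nitrone offers two ends, C1 and O5. In the alkyne `C[C:7]#[C:8]c1cc(F)cc(F)c1`, the two reacting carbons are neighbours: C7 carries a methyl group, and C8 carries a phenyl ring with two fluorine atoms.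

The product `C[C:7]1=[C:8](c2cc(F)cc(F)c2)[O:5][N:4](C2CC2)[CH2:1]1` contains a five-membered ring. Its drawing shows which atoms meet: C1-C7 forms, and O5-C8 forms. Two bonds form, and C1-N4 drops to a single bond. C7-C8 is drawn triple on the left and double on the right. The cyclopropyl ring stays on N4, the methyl group on C7 and the fluorinated ring on C8.

The step drawn here, read from left to right, is a 1,3-dipolar cycloaddition of a nitrone to an alkyne.

The drawing leaves three things open: the place of the transition state, its height and the order of the two new bonds. For the energies, unless something else is named, an energy here is an electronic energy at B3LYP-D3(BJ)/def2-SVP in the gas phase and a barrier is counted from the complex of the two partners. For the bonds, by bond order is meant the Wiberg bond order in the IAO basis.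

The atoms to watch are C1 and C7, and O5 and C8. At 26% of the stretch of the path in which the bonds change, the electronic energy at B3LYP-D3(BJ)/def2-SVP in the gas phase is 15.7 kcal/mol above the complex of the two partners, with C1-C7 at 2.24 Å (bond order 0.24), O5-C8 at 2.37 Å (0.15).

On the stretch in which C1-C7 and O5-C8 change, where does the transition state lie? The transition state lies at 37% of the stretch of the path in which the bonds change.

What does it cost to reach that transition state? For C1-C7 and O5-C8 the calculation gives a barrier of 17.1 kcal/mol at B3LYP-D3(BJ)/def2-SVP in the gas phase, in electronic energy, above the complex of the two partners. At the same transition state it also gives a barrier of 20.1 kcal/mol at ωB97M-V/def2-TZVP//B3LYP-D3(BJ)/def2-SVP in the gas phase, in electronic energy, above the complex of the two partners.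

Is that transition state early or late? Early or late is judged here by the bond orders: on average the two forming bonds have come 32% of their way at the transition state (early under 40%, late over 60%), which makes it early; the place on the way, in per cent of the stretch, is a second measure.

Which of C1-C7 and O5-C8 has come further at the transition state? At the transition state, O5-C8 is less advanced than C1-C7.

Do C1-C7 and O5-C8 change together, or one after the other? Along the path O5-C8 lags behind C1-C7.

At what place on the stretch is each of C1-C7 and O5-C8 half changed? C1-C7 is half changed at 42% of the stretch of the path in which the bonds change, and O5-C8 is half changed at 65% of that stretch. The path runs in one stage.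

The same two bonds, C1-C7 and O5-C8, come into view once more at the next point. At 75% of the stretch of the path in which the bonds change, the electronic energy at B3LYP-D3(BJ)/def2-SVP in the gas phase is 1.9 kcal/mol below the complex of the two partners, with C1-C7 at 1.58 Å (bond order 0.91), O5-C8 at 1.86 Å (0.64).

The point at 75% of that stretch is not the path's end: its energy stands 34.7 kcal/mol above the minimum at the product end of the path. The whole step comes out with a -36.6 kcal/mol reaction energy at B3LYP-D3(BJ)/def2-SVP in the gas phase, in electronic energy, between the minima at the two ends of the path.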